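I start with what is drawn. The reaction is `[N-:5]=[N+:9]=[O:1].N#CCOC(=O)[CH:2]=[CH2:8]>>N#CCOC(=O)[C@@H:2]1[O:1][N:9]=[N:5][CH2:8]1`. One molecule is a chain of three atoms, with O1 at one end, N5 at the other and N9 between them. N5 is drawn with a negative formal charge, N9 with a positive one. The other molecule has a carbon-carbon double bond. C8 is its methylene end. C2 bears the ester group, and the ester's alcohol side ends in a cyano group. To fix the names: partner A is `[N-:5]=[N+:9]=[O:1]`, which bears O1, N5 and N9, and partner B is `[CH2:8]=[CH:2]C(=O)OCC#N`, which bears C2 and C8.

What has to happen? O1-C2 forms. N5-C8 forms. C2-C8 drops to a single bond, and so does O1-N9. The product is a five-membered ring.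

Now the blind view from the structures alone. The forecaster reasoned that the ester group makes C8 the electrophilic site of the alkene. It reasoned that N5 should be the nucleophilic end of the three-atom chain (probably a mistake, since in the usual picture of this molecule the nucleophilic end is the oxygen). That pairing was expected to carry the nitrogen-carbon bond further by the saddle point. On the same premise, the forecaster thought the oxygen end the weaker nucleophile, so the oxygen-carbon bond should trail at a clearly greater distance. For the energy, the forecaster judged the three-atom molecule a poor dipole that would gain little from bending. The climb should therefore be high even with this alkene.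

I go to the saddle point. The reacting atoms form a ring of five atoms there, with the ester carbonyl group s-cis to the reacting C2-C8 double bond. The optimised structure has lengths of 2.11 Å for O1-C2 and 1.90 Å for N5-C8 at the transition state. On the oxygen side, the forecast of 2.50 Å for O1-C2 is 0.39 Å longer than the calculated value. The forecast of 2.05 Å for N5-C8 is 0.15 Å longer than the calculated value and counts as a hit.

How far has each bond come? A convention is needed: the charges are IAO charges and the bond orders are of Wiberg's kind, in the IAO basis, at B3LYP-D3(BJ)/def2-SVP. In these terms the bond order of O1-C2 at the transition state, 0.32, is smaller than that of N5-C8, 0.51. As for which of the two is further, the blind forecast that N5-C8 would be further along than O1-C2 at the transition state holds: at the transition state, N5-C8 is further along than O1-C2. Where on the path does this lie? This is a central transition state, and the path runs in one stage.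

What does it cost to bend each molecule into shape? Before any energy, the convention: barriers are counted from the complex of the two partners; unless something else is named they are given in free energy (low modes after Grimme, 1 M), in the gas phase, at ωB97M-V/def2-TZVP//B3LYP-D3(BJ)/def2-SVP. In the calculation, the 34.5 kcal/mol of electronic energy to distort partner A, the 8.6 kcal/mol of electronic energy to distort partner B and the electronic interaction energy of -19.6 kcal/mol between them add up to the barrier of 23.5 kcal/mol in electronic energy above the separated molecules at B3LYP-D3(BJ)/def2-SVP in the gas phase.

Now the height itself. The calculation finds a 35.1 kcal/mol barrier in free energy (low modes after Grimme, 1 M) above the complex of the two partners at ωB97M-V/def2-TZVP//B3LYP-D3(BJ)/def2-SVP in the gas phase. Regarding this height, the blind forecast of 31.0 kcal/mol for the barrier in free energy (low modes after Grimme, 1 M) above the complex of the two partners at ωB97M-V/def2-TZVP//B3LYP-D3(BJ)/def2-SVP in the gas phase lies 4.1 kcal/mol under the calculated value. And where does the step end? It closes with a reaction energy of 0.8 kcal/mol in free energy (low modes after Grimme, 1 M) between the minima at the two ends of the path at ωB97M-V/def2-TZVP//B3LYP-D3(BJ)/def2-SVP in the gas phase.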